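On the left of `C1CC[C:8]([N+:1](=[O:7])[O-:6])([CH:9]2CCC2)CC1>>[O:7]=[N:1][OH:6].C1CC[C:8](=[C:9]2CCC2)CC1`, a nitro group and a cyclobutyl ring share one carbon of a cyclohexane ring. The step drawn here, read from left to right, is a five-centre loss of nitrous acid from a nitroalkane. The shared carbon is C8: it carries N1 of the nitro group, C9 of the four-membered ring and two methylene groups of the six-membered ring. C9 carries one hydrogen, H9, and two methylene neighbours in its own ring. N1 bears a formal positive charge and holds two oxygens: O7 is drawn double to it, and O6 is drawn single with a formal negative charge. H9-C9 breaks and C8-N1 breaks, and the new bond H9-O6 forms in the same step. C9-C8 rises to a double bond, which links the two rings in the alkene `C1CC[C:8](=[C:9]2CCC2)CC1`, where neither C8 nor C9 carries a hydrogen. The other product is `[O:7]=[N:1][OH:6]`, in which O6 carries the former H9 and neither N1 nor O6 bears a formal charge. The barriers told here are electronic energies, all at B3LYP-D3(BJ)/def2-SVP; nothing was optimised in a solvent model: the gas-phase geometries are kept, and the energy in such a model is computed on them as they are; every barrier is taken from the reactant at its lowest located minimum. From a conductor-like polarizable continuum model of acetonitrile to the SMD (solvation model based on density) continuum model of acetonitrile this step's barrier goes from 46.6 kcal/mol to 47.0 kcal/mol: the change of model shifts the barrier by +0.4 kcal/mol. In the class as counted, 74 steps, eight of ten shifts lie from +0.1 kcal/mol to +0.7 kcal/mol, around a median of +0.4 kcal/mol; this step is one of the counted; it lies within that span. Where a further step of this class comes in, the barrier in the SMD model of acetonitrile is estimated as the one in the conductor-like model of acetonitrile plus 0.4 kcal/mol, the margin being 0.3 kcal/mol (so far does the span reach from its median); the margin speaks of the shift alone and leaves open whether either model is right; more than half of the median shift is margin here (0.3 kcal/mol of 0.4 kcal/mol): the direction carries to a further step, the size much less so. For the step at hand, 46.6 kcal/mol plus 0.4 kcal/mol gives 47.0 kcal/mol, the very value computed in the SMD model of acetonitrile, to the tenth; had nothing been added, 0.4 kcal/mol would lie between the two.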